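`COC(=O)[C:3]#[N+:4][O-:7].C/[CH:8]=[N:1]/C`

I start with the ring of five atoms in which the bonds change: C3, N4, O7, C8 and N1. I write the step down: `COC(=O)[C:3]#[N+:4][O-:7].C/[CH:8]=[N:1]/C>>COC(=O)[C:3]1=[N:4][O:7][C@@H:8](C)[N:1]1C`. As drawn, from left to right, this step is a 1,3-dipolar cycloaddition of a nitrile oxide to an imine. Partner A is `COC(=O)[C:3]#[N+:4][O-:7]`, which bears C3, N4 and O7, and partner B is `C/[CH:8]=[N:1]/C`, which bears N1 and C8.

Now I read the drawing. Two bonds form: C3-N1 and O7-C8. C3-N4 is triple on the left and double on the right. N1-C8 drops to a single bond. C3 carries the ester group. C8 carries a methyl group and one hydrogen, and N1 carries the other methyl group. Two questions stay open for me. Do the two new bonds grow in step, or does one run ahead? Which partner hands electrons to the other?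

I go to the saddle point and take the distances. The optimised structure has 2.00 Å for C3-N1 and 2.89 Å for O7-C8 at the transition state. For comparison I take C3-N1 measuring 1.39 Å at the product end of the path and O7-C8 measuring 1.43 Å.

I need a yardstick for the bonds. Bond orders are Wiberg bond orders in the IAO basis and charges are IAO charges, at B3LYP-D3(BJ)/def2-SVP. How far has each new bond come? C3-N1 has covered 30% of the way to its product bond order at the transition state, and O7-C8 has covered 7% of the way to its product bond order. Now the sequence. Along the path C3-N1 changes before O7-C8. The path runs in two stages through a single transition state, with no minimum between them. Where does the saddle point lie? The saddle point is early.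

Now the electrons. Partner B has given up 0.21 e of charge at the transition state, and partner A has taken up 0.21 e of charge at the transition state. I check N1 at both points: the path starts with N1 with a charge of -0.28 e at the reactant end of the path and reaches N1 with a charge of -0.17 e at the transition state.

I am ready for the energies. Unless the sentence names something else, read every energy as electronic energy with zero-point energy at ωB97M-V/def2-TZVP on geometries from B3LYP-D3(BJ)/def2-SVP in the gas phase and every barrier as measured from the complex of the two partners. How high is the climb? The calculation gives a barrier that comes to 15.6 kcal/mol above the complex of the two partners, in electronic energy with zero-point energy at ωB97M-V/def2-TZVP//B3LYP-D3(BJ)/def2-SVP in the gas phase. Where does the step end? It ends with a reaction energy that comes to -35.8 kcal/mol between the minima at the two ends of the path, in electronic energy with zero-point energy at ωB97M-V/def2-TZVP//B3LYP-D3(BJ)/def2-SVP in the gas phase.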